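Read the drawn structures of `C[C:6](C)=[N+:8]=[N-:1].CC(C)OC[C:9]#[CH:7]>>CC(C)OC[C:9]1=[CH:7][N:1]=[N:8][C:6]1(C)C` from the reacting atoms outward. On the left, C6 carries two methyl groups and a double bond to N8. N8 bears the formal positive charge, and N1, the terminal nitrogen, bears the formal negative charge. Also on the left, C9 and C7 are joined by a triple bond. C7 is the terminal carbon and bears one hydrogen. C9 bears a methylene group, and that methylene group leads through an ether oxygen to an isopropyl group.

As drawn, from left to right, this step is a 1,3-dipolar cycloaddition of a diazo compound to an alkyne.

Set the two sides of the drawing against each other, and two bonds form. C6-C9 links the carbon with the two methyl groups to the carbon with the methylene group. N1-C7 links the terminal nitrogen to the terminal carbon. The ring in the product holds five atoms: C6, N8, N1, C7 and C9. C6-N8 drops to a single bond in that ring, and C9-C7, a triple bond on the left, is drawn as a double bond on the right. C6 still holds both methyl groups, C7 its hydrogen and C9 its methylene group.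

Numbers come in from here on. Unless the sentence names something else, read every energy as electronic energy at B3LYP-D3(BJ)/def2-SVP in the gas phase and every barrier as measured from the complex of the two partners. The bond orders are of Wiberg's kind, in the IAO basis and the charges are IAO charges.

Attention goes to the two pairs of atoms that the new bonds join, C6 with C9 and N1 with C7. Which distances separate them, and where does the energy stand, near the start of the stretch in which the bonds change? 4% into the stretch of the path in which the bonds change, the electronic energy at B3LYP-D3(BJ)/def2-SVP in the gas phase stands at 8.3 kcal/mol above the complex of the two partners; C6-C9 is 2.66 Å long (bond order 0.06), N1-C7 is 2.56 Å long (0.07).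

The same five atoms, C6, N8, N1, C7 and C9, make up the ring of the transition state. Where on the stretch does that transition state lie? The transition state is reached at 33% of the stretch of the path in which the bonds change.

And how does it rank by the bond orders, as early or as late? Early or late is judged here by the bond orders: on average the two forming bonds have come 25% of their way at the transition state (early under 40%, late over 60%), which makes it early; the place on the way, in per cent of the stretch, is a second measure.

How high does the energy stand at this transition state? The computed climb comes to a 14.0 kcal/mol barrier at B3LYP-D3(BJ)/def2-SVP in the gas phase, in electronic energy, above the complex of the two partners. Beside it stands a 15.7 kcal/mol barrier at ωB97M-V/def2-TZVP//B3LYP-D3(BJ)/def2-SVP in the gas phase, in electronic energy, above the complex of the two partners.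

The path has a single stage. C6-C9 and N1-C7 remain the bonds to watch on the product side of the transition state.

How long are they there, and where does the energy stand? 75% into the stretch of the path in which the bonds change, the electronic energy at B3LYP-D3(BJ)/def2-SVP in the gas phase stands at 13.9 kcal/mol below the complex of the two partners; C6-C9 is 1.84 Å long (bond order 0.80), N1-C7 is 1.81 Å long (0.80).

The path goes on beyond the point at 75% of that stretch: the energy there is still 39.2 kcal/mol above the minimum at the product end of the path. The calculation finds a reaction energy of -53.1 kcal/mol at B3LYP-D3(BJ)/def2-SVP in the gas phase, in electronic energy, between the minima at the two ends of the path.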